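Which bonds change in `Clc1ccc([N:1]=[N+:9]=[N-:2])cc1.c1coc([C:8]#[CH:3])c1>>Clc1ccc(-[n:1]2[n:9][n:2][cH:3][c:8]2-c2ccco2)cc1`, how high is the barrier of this step, and what does its transition state look like?

The forecaster could see the structures, the bonds that change, the level and the medium, and it could see no number of the calculation. The step drawn here, read from left to right, is a 1,3-dipolar cycloaddition of an azide to an alkyne. Partner A is `[N-:2]=[N+:9]=[N:1]c1ccc(Cl)cc1`, which bears N1, N2 and N9, and partner B is `[CH:3]#[C:8]c1ccco1`, which bears C3 and C8.

The drawing already tells a good deal. The azide chain runs from N1 through N9 to N2, and N1 carries the chlorophenyl ring. In the alkyne, C8 carries the furyl group, while C3 is the terminal carbon and carries a hydrogen. Two bonds form, N1-C8 and N2-C3. The product `Clc1ccc(-n2nncc2-c2ccco2)cc1` has a five-membered ring made of three nitrogens and two carbons, with the chlorophenyl ring and the furyl group on neighbouring ring atoms.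

The forecaster reasoned that the barrier should be that of an uncatalysed thermal addition. It thought that the chlorophenyl group on N1 would delocalise the azide and raise the barrier slightly. It assumed that part of the entropy loss would already be paid in the weakly bound complex of the two partners. It then guessed one value for the free-energy barrier above that complex. For the geometry, the forecaster expected N2-C3 to be the shorter forming bond, since it joins the terminal nitrogen to the terminal alkyne carbon. It reasoned that N1-C8 would be the longer one, since it joins the two substituted atoms, and that conjugation through the furyl group could delay it. The forecaster pictured both forming bonds as still longer than the final ring bonds. It expected the alkyne and the azide to have begun bending by then. It concluded that the transition state would be central.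

Now the answer from the calculation, beginning with the path itself. The path has a single stage. At the saddle point the optimised geometry has N1-C8 at 2.34 Å at the transition state. The forecast of 2.35 Å for N1-C8 came out 0.01 Å too long, which counts as a hit. At the other end of the azide the same structure has N2-C3 at 2.04 Å. Here the outcome reads: the forecast of 2.15 Å for N2-C3 came out 0.11 Å too long, which counts as a hit. The finished ring has N1-C8 at 1.37 Å at the product end of the path and N2-C3 at 1.36 Å.

How far have the bonds come at the saddle point? For this question, by bond order is meant the Wiberg bond order in the IAO basis, by charge the IAO charge, at B3LYP-D3(BJ)/def2-SVP. The new contacts carry an N1-C8 bond order of 0.20 at the transition state and an N2-C3 bond order of 0.37. Inside the two partners the same structure has an N9-N2 bond order of 2.07 and a C8-C3 bond order of 2.45. Along the path N1-C8 lags behind N2-C3. N1-C8 has made 17% of its change in bond order at the transition state, and N2-C3 has made 27% of its change in bond order. On average the two forming bonds stand at 22% of their change in bond order, and the calculation assigns this geometry a synchronicity of 0.77 at the transition state. The blind forecast that the transition state would be central does not hold: the transition state is early.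

What passes between the two molecules on the way there? Partner B has given up 0.05 e of charge at the transition state, and partner A has taken up 0.05 e of charge at the transition state. At the atom N1 the calculation pairs a charge of -0.25 e on N1 at the reactant end of the path with a charge of -0.19 e on N1 at the transition state. At the terminal carbon it pairs a charge of -0.21 e on C3 at the reactant end of the path with a charge of -0.18 e on C3 at the transition state. The separate molecules offer the HOMO of partner B at -6.2 eV at B3LYP-D3(BJ)/def2-SVP and the LUMO of partner A at -1.3 eV at B3LYP-D3(BJ)/def2-SVP. Of the two possible pairings of frontier orbitals, the gap from the HOMO of partner A to the LUMO of partner B at B3LYP-D3(BJ)/def2-SVP, 5.5 eV, is larger than the gap from the HOMO of partner B to the LUMO of partner A at B3LYP-D3(BJ)/def2-SVP, 4.9 eV.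

That leaves the energies. Here, unless the sentence names something else, read every energy as free energy (low modes after Grimme, 1 M) at ωB97M-V/def2-TZVP on geometries from B3LYP-D3(BJ)/def2-SVP in the gas phase and every barrier as measured from the complex of the two partners. The step as drawn comes out with a reaction energy of -59.0 kcal/mol in free energy (low modes after Grimme, 1 M) between the minima at the two ends of the path at ωB97M-V/def2-TZVP//B3LYP-D3(BJ)/def2-SVP in the gas phase. The climb to the transition state comes to a barrier of 26.1 kcal/mol in free energy (low modes after Grimme, 1 M) above the complex of the two partners at ωB97M-V/def2-TZVP//B3LYP-D3(BJ)/def2-SVP in the gas phase. The blind forecast of 27.0 kcal/mol for the barrier in free energy (low modes after Grimme, 1 M) above the complex of the two partners at ωB97M-V/def2-TZVP//B3LYP-D3(BJ)/def2-SVP in the gas phase came out 0.9 kcal/mol too high, which counts as a hit.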